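`O=[C:6]=[CH:1]/[CH:5]=[C:8](/C(F)(F)F)[CH:7]=[CH2:9]`

Read from the structures, the reacting chain carries one substituent beyond its hydrogens: a trifluoromethyl group on C8, the interior carbon that also holds C7 and the double bond to C5. C6, the ketene carbon, bears the oxygen and is bonded to C1 on its other side. C9, at the other end of the chain, is an unsubstituted methylene, and C1, C5 and C7 each bear one hydrogen. The reaction as drawn is `O=[C:6]=[CH:1]/[CH:5]=[C:8](/C(F)(F)F)[CH:7]=[CH2:9]>>O=[C:6]1[CH2:9][CH:7]=[C:8](C(F)(F)F)[CH:5]=[CH:1]1`. The step drawn here, read from left to right, is a six-electron ring closure of a dienylketene to a cyclohexa-2,4-dienone.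

The reactant is an open chain of six carbons, running C6, C1, C5, C8, C7, C9. It holds three carbon-carbon double bonds: C6-C1 of the ketene, C5-C8 and C7-C9, joined by the single bonds C1-C5 and C8-C7. Across C5-C8 the drawing places C1 and C7 cis, with the trifluoromethyl group trans to C1.

One bond is new: C6-C9 forms, between the central carbon of the ketene and the methylene end. The five other changes are changes of order along the chain. C6-C1 drops to a single bond. C5-C8 drops to a single bond, and C7-C9 drops to a single bond. C1-C5 rises to a double bond, and C8-C7 rises to a double bond. As drawn, no bond breaks. The bond from C8 to the trifluoromethyl group lies outside these changes, as do the carbon-oxygen double bond and every carbon-hydrogen bond, and reactant and product are isomers.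

The product `O=[C:6]1[CH:1]=[CH:5][C:8](C(F)(F)F)=[CH:7][CH2:9]1` is a six-membered carbocycle, closed by the new bond: C6 is now a ring ketone carbon, C9 a ring methylene between C6 and C7, and C8 a ring carbon bearing the trifluoromethyl group.

Counted from the reactant at its lowest located minimum; in this class one molecule passes through the saddle point; all at B3LYP-D3(BJ)/def2-SVP, geometries and harmonic frequencies too, as an ideal gas at 298.15 K and 1 atm. From electronic to Gibbs free energy a barrier adds three changes: zero-point energy, thermal enthalpy, and entropy times minus the temperature. 9.9 kcal/mol in electronic energy, 10.7 kcal/mol in free energy: a correction of +0.8 kcal/mol. The entropy term alone comes to +1.8 kcal/mol: a single molecule keeps its translation and nearly all its rotation on the way to the saddle point. Over 66 counted reactions of the class: a median of +1.3 kcal/mol, +0.7 kcal/mol to +2.1 kcal/mol for four in five; here it lies inside that range. For a further reaction of the class: its electronic barrier plus 1.3 kcal/mol, margin 0.8 kcal/mol: enough in at least four of five counted reactions. 9.9 kcal/mol plus 1.3 kcal/mol makes 11.2 kcal/mol; computed: 10.7 kcal/mol; the gap, 0.5 kcal/mol, lies inside the margin.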